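What is the barrier of the step `C/[C:5](=[N:8]/O)[CH:2](C)[CH:3](C)[NH2:4]>>C/[C:5]([NH:8]O)=[CH:2]/C.[H]/[N:4]=[CH:3]/C`, where does it stand among the steps of its class, and what is to be allowed for on a next step of that class? The bond to be made is N8-H4, and the bonds to be broken are N4-H4 and C2-C3. In this step, as in every member of its class, a hydrogen-nitrogen bond forms, a carbon-carbon bond breaks, a hydrogen-nitrogen bond breaks, a carbon-carbon single bond becomes a double bond, a carbon-nitrogen single bond becomes a double bond and a carbon-nitrogen double bond becomes a single bond; the members are steps that start from one molecule, all from a public data set and recomputed here. In the steps of one class the same bonds change and the same ones share an atom; the members have at most 10 non-hydrogen atoms. The reactant `C/[C:5](=[N:8]/O)[CH:2](C)[CH:3](C)[NH2:4]` is one open-chain molecule, an oxime that also carries a primary amino group. C5 carries a methyl group and is double bonded to N8, and N8 carries the hydroxyl group. C2, joined to C5, carries a methyl group and one hydrogen. C3, joined to C2, carries a methyl group, one hydrogen and the amino nitrogen N4, and H4 is one of the two hydrogens on N4. N4 and N8 stand at the two ends of the five-atom chain through C3, C2 and C5, and H4 is the atom passed from one end to the other. C3-N4 rises to a double bond, C2-C5 rises to a double bond and C5-N8 drops to a single bond. At the saddle point the reacting atoms form a ring of six atoms. One molecule gives two: `C/[CH:2]=[C:5](/C)[NH:8]O`, whose N8 now bears the hydroxyl group and the former H4 and stands on the alkene carbon C5, and the imine `[H]/[N:4]=[CH:3]/C`, whose N4 bears one hydrogen. Gas phase, electronic energies, barriers from the minimum at the reactant end of the path; the geometries come from B3LYP-D3(BJ)/def2-SVP. This step's barrier is 51.4 kcal/mol at M06-2X/def2-TZVP and 53.4 kcal/mol at ωB97M-V/def2-TZVP: it moves by +2.0 kcal/mol. For that change the class's median is +1.7 kcal/mol over 46 steps computed alike; eight of ten lie between +1.1 kcal/mol and +2.3 kcal/mol; this step lies inside that span. For a next step of this class computed alike, add the class's median to its barrier at M06-2X/def2-TZVP and allow 0.6 kcal/mol either way for the barrier at ωB97M-V/def2-TZVP: it held in eight of ten or more of these steps. Taken as it is, this step's barrier at M06-2X/def2-TZVP misses the one at ωB97M-V/def2-TZVP by 2.0 kcal/mol; with the median added the sum reads 53.1 kcal/mol and misses by 0.3 kcal/mol: within the allowance. This step belongs to the 46 steps counted.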